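When `C=[N+](C)[N-]C(=O)OC` meets `C#CCOC`, which alkyne carbon ends up bonded to which end of the first molecule?

Good question, and the answer begins with what the two possible routes have in common. They start from the same pair of molecules, and it helps to draw those with their atoms numbered: `COC(=O)[N-:8][N+:4](C)=[CH2:2]` and `COC[C:6]#[CH:1]`. In the first, C2 is a methylene end joined by a double bond to N4. N4 carries a methyl group and a formal positive charge, and it is bonded to N8, which carries the ester group and a formal negative charge. In the second, C1 is the terminal alkyne carbon with its hydrogen, and C6 is the carbon that bears the methoxymethyl group. Whichever way the molecules meet, C2 and N8 are the atoms that bind to the alkyne, and N4 stays between them. C2-N4 drops to a single bond on both routes, and C6-C1 goes from a triple bond to a double bond. Each route ends in a five-membered ring.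

The routes part at the pairing. The substituted carbon at carbon path, `COC(=O)[N-:8][N+:4](C)=[CH2:2].COC[C:6]#[CH:1]>>COC[C:6]1=[CH:1][N:8](C(=O)OC)[N:4](C)[CH2:2]1`, forms C2-C6 and N8-C1, and it gives `COCC1=CN(C(=O)OC)N(C)C1`. The substituted carbon at nitrogen path, `COC(=O)[N-:8][N+:4](C)=[CH2:2].COC[C:6]#[CH:1]>>COC[C:6]1=[CH:1][CH2:2][N:4](C)[N:8]1C(=O)OC`, forms C2-C1 and N8-C6, and it gives `COC[C:6]1=[CH:1][CH2:2][N:4](C)[N:8]1C(=O)OC`, with the substituted carbon bonded to N8.

One definition before we go on: by bond order is meant the Wiberg bond order in the IAO basis, by charge the IAO charge, at B3LYP-D3(BJ)/def2-SVP. Three things are then open. How far have the new bonds come at each transition state? How high is each barrier? And how do the two transition states differ, in charge and in position along the path?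

Start with the substituted carbon at carbon path, where C6 meets C2 and C1 meets N8. Its transition state shows C2-C6 at 2.30 Å and N8-C1 at 2.23 Å at the transition state of the substituted carbon at carbon path. On the substituted carbon at nitrogen path the alkyne carbons have exchanged partners, and the optimised structure has C2-C1 at 2.21 Å and N8-C6 at 2.38 Å at the transition state of the substituted carbon at nitrogen path.

Now the energies. The setting, unless another is named: electronic energy, ωB97M-V/def2-TZVP//B3LYP-D3(BJ)/def2-SVP, the gas phase, with a barrier measured from the separated molecules. In the calculation, the barrier in electronic energy above the separated molecules at ωB97M-V/def2-TZVP//B3LYP-D3(BJ)/def2-SVP in the gas phase on the substituted carbon at nitrogen path, 4.7 kcal/mol, and that on the substituted carbon at carbon path, 4.9 kcal/mol, are about the same. Set directly side by side, the barrier in electronic energy above the separated molecules at ωB97M-V/def2-TZVP//B3LYP-D3(BJ)/def2-SVP in the gas phase of the substituted carbon at carbon path and that of the substituted carbon at nitrogen path lie 0.2 kcal/mol apart, which counts as about the same. On your question of which way round the molecules join, the substituted carbon at nitrogen path and the substituted carbon at carbon path lie too close to name a winner.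

What about the transition states themselves? Take the end that carries the methylene group: the charge on C2 at the transition state of the substituted carbon at nitrogen path, -0.14 e, and that at the transition state of the substituted carbon at carbon path, -0.16 e, are about the same. At the end that carries the ester group, the charge on N8 at the transition state of the substituted carbon at nitrogen path, -0.34 e, is more negative than that at the transition state of the substituted carbon at carbon path, -0.31 e. The alkyne carbons come next. The substituted carbon at carbon path shows C6 with a charge of -0.12 e at the transition state of the substituted carbon at carbon path and C1 with a charge of -0.16 e. The substituted carbon at nitrogen path shows C6 with a charge of 0.01 e at the transition state of the substituted carbon at nitrogen path and C1 with a charge of -0.27 e.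

How evenly do the new bonds progress on the substituted carbon at carbon path? C2-C6 and N8-C1 are about equally far along at the transition state of the substituted carbon at carbon path. And where do the transition states stand along their paths? The transition state is early in both paths.

At the other end of each path stand the two rings: the reaction energy in electronic energy between the separate, relaxed molecules of the two sides at ωB97M-V/def2-TZVP//B3LYP-D3(BJ)/def2-SVP in the gas phase on the substituted carbon at nitrogen path, -68.4 kcal/mol, and that on the substituted carbon at carbon path, -69.0 kcal/mol, are about the same. One pair of barriers remains: the barrier in electronic energy above the separated molecules at B3LYP-D3(BJ)/def2-SVP in the gas phase on the substituted carbon at nitrogen path, -0.5 kcal/mol, and that on the substituted carbon at carbon path, -0.6 kcal/mol, are about the same.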